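`C[Si](C)(C)O[C:1]1=[CH:4][C@@H:2](C)[S:5](=O)(=O)[CH2:9]1>>C[Si](C)(C)O[C:1](/[CH:4]=[CH:2]/C)=[CH2:9].O=[S:5]=O`

`CC(=O)[C:1]1=[CH:4][C@H:2](C)[S:5](=O)(=O)[CH2:9]1>>CC(=O)[C:1](/[CH:4]=[CH:2]/C)=[CH2:9].O=[S:5]=O`

As drawn, from left to right, either reaction is a cheletropic loss of sulfur dioxide from a 3-sulfolene to a diene.

Both reactions share one ring skeleton and one set of bond changes. Each reactant is a five-membered ring of one sulfur atom and four carbon atoms. In the trimethylsiloxy member and the acetyl member alike, S5 carries two oxygen atoms and is bonded to the ring carbons C2 and C9. C2 bears a methyl group and a hydrogen, C9 is a methylene carbon, and C4 and C1 are joined by the double bond of the ring. In both reactions, C2-S5 and C9-S5 break, and no bond forms between atoms that were apart in the reactant. C2-C4 rises to a double bond, C1-C9 rises to a double bond, and C4-C1 drops to a single bond. S5 leaves with its two oxygen atoms as sulfur dioxide. The other product is an open-chain diene running C9, C1, C4, C2, with a terminal methylene at C9 and the methyl group on C2.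

The one group that is changed stands on C1. The trimethylsiloxy member has an oxygen atom bearing a trimethylsilyl group there; the acetyl member has a carbonyl carbon bearing a methyl group. C1 is an end of neither breaking bond. It stands next to C9, an end of C9-S5, and the group stays on C1 in the diene.

One set of geometries, from B3LYP-D3(BJ)/def2-SVP, serves both levels; two barriers that lie 1.0 kcal/mol or less apart count as too close to call; all barriers here are electronic energies in the gas phase; the two barriers have the same kind of zero: the reactant at its lowest located minimum.

At M06-2X/def2-TZVP, the trimethylsiloxy member has a barrier of 27.6 kcal/mol and the acetyl member one of 30.8 kcal/mol; the trimethylsiloxy member's is the lower by 3.2 kcal/mol.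

The trimethylsiloxy member comes to a barrier of 29.4 kcal/mol at ωB97M-V/def2-TZVP, the acetyl member to one of 32.9 kcal/mol; the trimethylsiloxy member's is the lower by 3.5 kcal/mol.

The trimethylsiloxy member's barrier moves by +1.8 kcal/mol from M06-2X/def2-TZVP to ωB97M-V/def2-TZVP, the acetyl member's by +2.1 kcal/mol: the gap (the acetyl member's barrier less the trimethylsiloxy member's) goes from +3.2 kcal/mol to +3.5 kcal/mol and so moves by 0.3 kcal/mol.

Taking the counted pairs of the class together, 438 pairs of 294 reactions, a single barrier moves by a median of 2.1 kcal/mol, the gap of a pair by a median of 0.2 kcal/mol, signs left aside; eight of ten gaps stay within 0.4 kcal/mol; 280 of the pairs have a gap that is called at M06-2X/def2-TZVP: at ωB97M-V/def2-TZVP the order is kept in 267 of these, turned round in none and too close to call in 13; the count takes in this pair too.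

When a further pair of the class is taken up, the gap at M06-2X/def2-TZVP stands for the gap at ωB97M-V/def2-TZVP, give or take 0.4 kcal/mol in eight cases of ten; a barrier by itself moves by 2.1 kcal/mol in the median, at least twice as far as a gap (0.2 kcal/mol); these numbers are on the change of level alone, not on how true either level is.

This pair's own move of the gap, 0.3 kcal/mol, lies within the 0.4 kcal/mol that covers eight cases of ten; the trimethylsiloxy member has the lower barrier at M06-2X/def2-TZVP and at ωB97M-V/def2-TZVP alike: the order holds.

How often such an estimate holds was counted on some computed cases of the class; for further cases it may hold less often.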